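How close does a forecast made from the drawn structures alone come to the calculated transition state of this step?

Start with what the forecaster could see, and what not. It had the reaction as drawn, `FC(F)(F)[C@@H:3]([CH:5]=[CH2:4])[CH2:7][C:9](c1ccccc1)=[CH2:8]>>FC(F)(F)/[CH:3]=[CH:5]/[CH2:4][CH2:8][C:9](c1ccccc1)=[CH2:7]`, with its atom labels, the list of bonds that change, the chair shape of the transition state, the level and the medium. It had no number of the calculation.

Let us read the left-hand side together, slowly. C3 carries the trifluoromethyl group and the vinyl group made of C5 and C4. C3 is also joined to the methylene carbon C7, and C7 is joined to C9, which bears the phenyl group and the methylene end C8. On the right-hand side, C3-C7 is lost and C4-C8 is the new bond. C5-C3 rises to a double bond and C7-C9 rises to a double bond, while C4-C5 drops to a single bond and C9-C8 drops to a single bond.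

As drawn, from left to right, this step is a Cope rearrangement.

The reacting atoms C3, C5, C4, C8, C9 and C7 form a ring of six atoms at the transition state, and that ring is a chair. The phenyl group sits on C9, the middle atom of the allyl fragment made of C7, C9 and C8. The trifluoromethyl group sits on C3, one end of the breaking bond.

Now follow the forecaster's thinking, one group at a time. The forecaster reasoned that a phenyl group at that middle position would do nothing for a pair of allyl radicals. It reasoned that the group would stabilize the other limit of the transition state, a ring-like structure with radical character on C9. That limit should tighten the transition state and shorten the forming and breaking bonds, and it should lower the barrier noticeably. The forecaster judged the trifluoromethyl group to be a weak radical stabilizer that would change the barrier little. The forecaster expected that group to lengthen the breaking bond slightly, because it would favour a bit more cleavage at its own carbon. The forecaster concluded that the barrier would lie somewhat below that of an unsubstituted diene. The forecaster pictured a compact transition state, and it expected C3-C7 to be somewhat longer than C4-C8. The forecaster reasoned that both bonds would have come roughly equally far, and that the transition state would be central.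

Now we can open the calculation, and the geometry comes first. The computed saddle point carries a single imaginary frequency of 426i cm-1.

Take the new bond to begin with. The optimised structure has C4-C8 at 1.81 Å at the transition state, on its way to C4-C8 at 1.55 Å at the product end of the path. The blind forecast of 1.95 Å for C4-C8 at the transition state was 0.14 Å too long, which counts as a hit.

Turn next to the bond that breaks. Its path starts from C3-C7 at 1.55 Å at the reactant end of the path and passes through C3-C7 at 1.83 Å at the transition state. For this bond, the forecast of 2.05 Å for C3-C7 was 0.22 Å too long. Side by side, C4-C8 at the transition state, 1.81 Å, and C3-C7, 1.83 Å, are about the same.

With the geometry in hand, you can ask how high the climb is. Unless something else is named, an energy here is an enthalpy at M06-2X/def2-TZVP on geometries from B3LYP-D3(BJ)/def2-SVP in the gas phase, and a barrier is counted from the minimum at the reactant end of the path. Keeping the structures of the saddle point and of the minima on both sides as B3LYP-D3(BJ)/def2-SVP gave them, the barrier in enthalpy above the minimum at the reactant end of the path in the gas phase is 29.3 kcal/mol at B3LYP-D3(BJ)/def2-SVP, 29.4 kcal/mol at B3LYP/6-31G(d), 34.2 kcal/mol at ωB97X-D/6-311+G(d,p), 33.3 kcal/mol at ωB97X-D/def2-SVP and 33.3 kcal/mol at M06-2X/def2-TZVP. The blind forecast of 30.0 kcal/mol for the barrier in enthalpy above the minimum at the reactant end of the path at M06-2X/def2-TZVP//B3LYP-D3(BJ)/def2-SVP in the gas phase was 3.3 kcal/mol too low.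

The step as a whole comes to a reaction energy of 0.6 kcal/mol in enthalpy between the minima at the two ends of the path at M06-2X/def2-TZVP//B3LYP-D3(BJ)/def2-SVP in the gas phase.

A word on the surroundings belongs here as well. Going from the gas phase to the SMD (solvation model based on density) continuum model of acetonitrile at B3LYP-D3(BJ)/def2-SVP, in electronic energy, lowers the barrier, counted from the reactant at its lowest located minimum, by 1.4 kcal/mol. Going from the gas phase to a conductor-like polarizable continuum model of acetonitrile at B3LYP-D3(BJ)/def2-SVP, in electronic energy, moves the barrier, counted from the reactant at its lowest located minimum, by 0.1 kcal/mol, which counts as about the same.

That leaves the look of the transition state, and for that question we need bond orders. The bond orders are of Wiberg's kind, in the IAO basis and the charges are IAO charges, at B3LYP-D3(BJ)/def2-SVP. At the saddle point the calculation has C4-C8 with a bond order of 0.66 at the transition state and C3-C7 with a bond order of 0.64. The two bonds that end as double bonds stand at C5-C3 with a bond order of 1.30 and C7-C9 with a bond order of 1.28. The two that end as single bonds stand at C4-C5 with a bond order of 1.32 and C9-C8 with a bond order of 1.27.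

Now look at the motion across the saddle point. C4-C8 makes up 49% of the stretching of the two forming and breaking bonds in the imaginary mode, and C3-C7 makes up 51% of the stretching of the two forming and breaking bonds in the imaginary mode. The path has a single stage. As for the sequence, along the path C4-C8 changes before C3-C7.

Counted as progress from one end of the path to the other, C4-C8 has covered 67% of the way to its product bond order at the transition state, while C3-C7 has covered 34% of the way to its product bond order. The forecaster had expected both bonds to have come roughly equally far, but by this measure C4-C8 has come further than C3-C7. The two forming and breaking bonds have made 51% of their change in bond order on average. The blind forecast that the transition state would be central holds: the transition state is central.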